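Exam question: take the step `c1ccc([C:3]2([N+:4](=[O:2])[O-:5])CCC[CH2:9]2)cc1>>[O:2]=[N:4][OH:5].c1ccc([C:3]2=[CH:9]CCC2)cc1` through bond by bond and state how high its barrier is.

Of the two bonds that the ring carbons give up, C3-N4 and H9-C9, which one goes first?

The step drawn here, read from left to right, is a five-centre loss of nitrous acid from a nitroalkane.

The reactant is built on a saturated ring of five carbons. C3 carries a phenyl ring and the nitro group, bonded through N4, which bears a formal positive charge, while O5 bears a formal negative charge. C9 is the ring neighbour of C3 and holds H9. One bond forms, H9-O5, and two break, H9-C9 and C3-N4; C9-C3 rises to a double bond. The phenyl ring and the other methylene carbons of the ring keep their bonds as drawn. The products are nitrous acid, `O=NO`, and the ring alkene `C1=C(c2ccccc2)CCC1`.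

Three things are open. Does an intermediate interrupt the path? Does the hydrogen reach O5 while C3-N4 is intact, or does C3-N4 stretch out alone? Which atom takes up the electrons of C3-N4?

On the first of these, the path runs in one stage. The optimised reactant has a C3-N4 distance of 1.57 Å at the reactant end of the path and an H9-C9 distance of 1.10 Å. Across the saddle point the calculation places H9-O5 at 1.31 Å and H9-C9 at 1.31 Å and C3-N4 at 2.41 Å at the transition state.

The bond orders are of Wiberg's kind, in the IAO basis and the charges are IAO charges, at B3LYP-D3(BJ)/def2-SVP. C3-N4 has made 82% of its change in bond order at the transition state; H9-C9 has made 53% of its change in bond order; H9-O5 has made 47% of its change in bond order. The bond order of C3-N4 at the transition state, 0.14, is smaller than that of H9-C9, 0.46. Along the path H9-C9 lags behind C3-N4, and along the path H9-C9 and H9-O5 change together. The saddle point is late, with a synchronicity of 0.83 at the transition state.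

What moves as the system crosses the saddle point? The structure there has a single imaginary frequency of 1209i cm-1. H9-O5 makes up 51% of the stretching of the three forming and breaking bonds in the imaginary mode; H9-C9 makes up 49% of the stretching of the three forming and breaking bonds in the imaginary mode; C3-N4 makes up 0% of the stretching of the three forming and breaking bonds in the imaginary mode.

Now the electrons of C3-N4. The nitrogen end has N4 with a charge of 0.54 e at the reactant end of the path, set beside N4 with a charge of 0.25 e at the transition state. At the carbon end stands C3 with a charge of 0.09 e at the reactant end of the path, set beside C3 with a charge of 0.14 e at the transition state.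

What does the step cost? Here the level is ωB97M-V/def2-TZVP//B3LYP-D3(BJ)/def2-SVP in the gas phase, energies are told in electronic energy and a barrier is measured from the reactant at its lowest located minimum, save where something else is named. The calculation gives a barrier that comes to 40.7 kcal/mol in electronic energy above the reactant at its lowest located minimum at ωB97M-V/def2-TZVP//B3LYP-D3(BJ)/def2-SVP in the gas phase. The step ends with a reaction energy that comes to 17.0 kcal/mol in electronic energy between the separate, relaxed molecules of the two sides at ωB97M-V/def2-TZVP//B3LYP-D3(BJ)/def2-SVP in the gas phase.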